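`CC(=O)N(C)[C:2]1=[CH:3][CH:8]=[CH:6][C:5](C)(C)[S:1]1`

Which bonds change when this sulfur ring opens, and what sits at the atoms that take part?

Begin with the groups. C5 carries two methyl groups beside its bond to S1. C2, the other ring carbon bonded to S1, carries a nitrogen, and that nitrogen bears a methyl group and an acetyl group. C3, C8 and C6, the three ring carbons between C2 and C5, bear one hydrogen each.

The step as drawn is `CC(=O)N(C)[C:2]1=[CH:3][CH:8]=[CH:6][C:5](C)(C)[S:1]1>>CC(=O)N(C)[C:2](/[CH:3]=[CH:8]\[CH:6]=[C:5](C)C)=[S:1]`. The step drawn here, read from left to right, is a six-electron ring opening of a 2H-thiopyran, in which the bond from sulfur to the saturated ring carbon breaks, to an open-chain thiocarbonyl compound with a cis middle double bond.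

On the left stands one molecule, a six-membered ring of S1, C2, C3, C8, C6 and C5 with double bonds at C3-C2 and C6-C8. On the right stands one molecule too, an open chain with S1 at one end and C5 at the other. S1 there is bonded to C2 alone, and the two methyl groups of C5 stand on the end carbon of a double bond. No pair of atoms gains a new bond. The one bond lost is S1-C5. S1-C2 rises to a double bond, C5-C6 rises to a double bond, and C8-C3 rises to a double bond, while C6-C8 drops to a single bond and C3-C2 drops to a single bond.

Energies, geometries and harmonic frequencies alike come from B3LYP-D3(BJ)/def2-SVP, gas phase; both reaction energies are differences between the reactant and the product, each at its lowest located minimum, product side less reactant side; throughout this class one molecule becomes another; 298.15 K, every species an ideal gas at 1 atm. This step has an electronic reaction energy of 8.7 kcal/mol; in free energy it stands at 6.5 kcal/mol: a correction of -2.2 kcal/mol. This correction is made of +0.2 kcal/mol in zero-point energy and thermal enthalpy and -2.4 kcal/mol in the entropy term. Taking every class together, over 14,077 computed steps in which one molecule becomes another, none larger than 26 non-hydrogen atoms, the median correction is 0.0 kcal/mol, four in five from -1.7 kcal/mol to +2.8 kcal/mol; a step of an unknown class can go by its electronic reaction energy alone, give or take 2.8 kcal/mol. In this one class 290 steps are counted: median correction -2.8 kcal/mol, four fifths of them between -3.5 kcal/mol and -2.0 kcal/mol; this step's own correction lies inside that range. Knowing the class sharpens the estimate: take 2.8 kcal/mol off the electronic reaction energy of a further step to reach the one in free energy, margin 0.8 kcal/mol (how far that range reaches from its median); neither margin says how accurate a reaction energy is at this level: each measures the spread of the correction. On this step the coarser rule adds nothing: 8.7 kcal/mol against 6.5 kcal/mol computed, 2.2 kcal/mol apart, inside the coarser rule's margin of 2.8 kcal/mol. With the class known, 8.7 kcal/mol less 2.8 kcal/mol comes to 5.9 kcal/mol, which leaves 0.6 kcal/mol to the computed 6.5 kcal/mol, inside the class's margin of 0.8 kcal/mol; of the two the class's rule lands nearer.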